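The groups on the reacting atoms of `C/[C:9](=[CH:2]/[C:1](c1cccc(C#N)c1)=[O:4])[O:3][SiH3:6]>>C[C:9](/[CH:2]=[C:1](/c1cccc(C#N)c1)[O:4][SiH3:6])=[O:3]` can be read off directly: C9 bears a methyl group, C2 a single hydrogen, C1 a benzene ring, and the silicon atom Si6 three hydrogens. The benzene ring carries a cyano group meta to its point of attachment at C1, outside the chain of reacting atoms. The step drawn here, read from left to right, is a 1,5-shift of a silyl group between the two oxygens of a silyl enol ether of a 1,3-dicarbonyl compound.

On the left stands a molecule that is a ketone at one end and a silyl enol ether at the other. C1 holds the carbonyl oxygen O4, C2 is the link, and C9, double-bonded to C2, holds O3, which in turn holds Si6. The chain of O3, C9, C2, C1 and O4 joins the two oxygens through three carbons, and of these two oxygens O3 alone bears silicon. The carbonyl group thus lies next to the benzene ring, and the enol ether oxygen lies on the carbon with the methyl group.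

In the step, the O3-Si6 bond breaks and the new O4-Si6 bond forms. C1-C2 rises to a double bond and C9-O3 rises to a double bond, while O4-C1 drops to a single bond and C2-C9 drops to a single bond. The product, `C[C:9](=[O:3])/[CH:2]=[C:1](\[O:4][SiH3:6])c1cccc(C#N)c1`, is an isomer of the reactant: its new carbonyl group, C9-O3, lies beside the methyl group, and its new silyl enol ether has O4 on C1, next to the benzene ring. The methyl group, the substituted ring, the hydrogen on C2 and those on Si6 take no part in the bond changes.

Electronic energies in the gas phase, barriers from the reactant at its lowest located minimum; both levels on geometries from B3LYP-D3(BJ)/def2-SVP. From B3LYP-D3(BJ)/def2-SVP to B3LYP-D3(BJ)/def2-TZVP this step's barrier goes from 4.9 kcal/mol to 5.1 kcal/mol: by +0.2 kcal/mol. Of its class 96 steps are computed alike: for them that move has a median of +0.7 kcal/mol, and eight of ten lie between +0.2 kcal/mol and +1.4 kcal/mol: this step lies at the lower edge of that span. Add the class's median to a barrier at B3LYP-D3(BJ)/def2-SVP: in eight of ten or more of these steps the sum lay within 0.7 kcal/mol of the barrier at B3LYP-D3(BJ)/def2-TZVP; on a next step of the class allow for as much. This step's own sum, 5.6 kcal/mol, misses its barrier at B3LYP-D3(BJ)/def2-TZVP by 0.5 kcal/mol: within the allowance; taken as it is, the barrier at B3LYP-D3(BJ)/def2-SVP misses that at B3LYP-D3(BJ)/def2-TZVP by 0.2 kcal/mol; this step is one of the 96 steps counted.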